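Start with what sits where. The dipole is a nitrile oxide, `Cl[C:3]#[N+:5][O-:6]`, with chlorine on C3, then N5, then O6 at the far end. Its partner is a bromoquinone, `O=C1C=C(Br)C(=O)[CH:9]=[CH:10]1`. The ring has two carbon-carbon double bonds, each with a carbonyl group at both ends. C9-C10 carries only hydrogens, and C9 stands next to the carbonyl that is bonded to the bromine-bearing carbon. The other double bond has its own labels, as in `O=C1C=CC(=O)[CH:7]=[C:2]1Br`: C2 carries the bromine and C7 a hydrogen.

C3 must attach to one ring carbon and O6 to the other, so each double bond can take the dipole in two orientations. That makes four paths. In every path two new bonds form, the attacked double bond drops to a single bond, the C3-N5 triple bond drops to a double bond, and the reacting atoms form a ring of five atoms at the transition state. In path 1, C3-C10 and O6-C9 form, giving `O=C1C=C(Br)C(=O)[C@@H:9]2[O:6][N:5]=[C:3](Cl)[C@H:10]12`. In path 2, C3-C9 and O6-C10 form, giving `O=C1C(Br)=CC(=O)[C@@H:10]2[O:6][N:5]=[C:3](Cl)[C@H:9]12`. In path 3, C3-C2 and O6-C7 form, giving `O=C1C=CC(=O)[C@:2]2(Br)[C:3](Cl)=[N:5][O:6][C@H:7]12`. In path 4, C3-C7 and O6-C2 form, giving `O=C1C=CC(=O)[C@@]2(Br)ON=C(Cl)[C@@H]12`.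

From these structures the forecaster reasoned that C9-C10 would be the more open and more electron-poor bond. It expected that both paths there would have lower transition states than those on C2-C7. It reasoned that a new bond to C2 would have to be built at a carbon already carrying bromine. The forecaster judged that path 4 would sit below path 3, with C3 on C7 and the smaller oxygen on C2. It argued that path 3 would be the highest of the four because a carbon-carbon bond would go onto the brominated carbon. On C9-C10 the two ends should differ only through the remote bromine. The forecaster reasoned that bromine would act through the carbonyl to make C10 the more electrophilic end. It mistook C3 for the nucleophilic end, which in a nitrile oxide is the oxygen, and so thought that path 1, with C3 on C10, would match this polarization and that path 2 would be slightly higher.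

What follows is electronic energy at ωB97M-V/def2-TZVP on geometries from B3LYP-D3(BJ)/def2-SVP in the gas phase wherever nothing else is named, with each barrier counted from the separated molecules. Now the four paths side by side: the blind forecast that the barriers would rise in the order path 1, path 2, path 4 and path 3 holds as far as the calculation tells them apart: in rising order of the barrier in electronic energy above the separated molecules at ωB97M-V/def2-TZVP//B3LYP-D3(BJ)/def2-SVP in the gas phase: path 2, 5.9 kcal/mol, and path 1, 6.0 kcal/mol, and path 4, 6.7 kcal/mol, about the same; path 3, 8.2 kcal/mol.

Paths 1 and 2 share one double bond: the barrier in electronic energy above the separated molecules at ωB97M-V/def2-TZVP//B3LYP-D3(BJ)/def2-SVP in the gas phase of path 1 and that of path 2 lie 0.1 kcal/mol apart, which counts as about the same. Path 2 and path 1 lie too close to name a winner.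

Next come the transition states themselves. Bond orders are Wiberg bond orders in the IAO basis, at B3LYP-D3(BJ)/def2-SVP. The transition state is early in all four paths. Path 1 reaches its transition state with lengths of 2.23 Å for C3-C10 and 2.34 Å for O6-C9 at the transition state of path 1, and with a synchronicity of 0.88 at the transition state of path 1. On average the two forming bonds stand at 24% of their change in bond order at the transition state of path 1. Path 2 shows lengths of 2.24 Å for C3-C9 and 2.32 Å for O6-C10 at the transition state of path 2, along with a synchronicity of 0.91 at the transition state of path 2. On average the two forming bonds stand at 25% of their change in bond order at the transition state of path 2. Path 3 has lengths of 2.21 Å for C3-C2 and 2.25 Å for O6-C7 at the transition state of path 3, and a synchronicity of 0.94 at the transition state of path 3. On average the two forming bonds stand at 27% of their change in bond order at the transition state of path 3. Path 4 shows lengths of 2.17 Å for C3-C7 and 2.42 Å for O6-C2 at the transition state of path 4, with a synchronicity of 0.73 at the transition state of path 4. On average the two forming bonds stand at 23% of their change in bond order at the transition state of path 4.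

Paths 3 and 4 both work on C2-C7. The barrier in electronic energy above the separated molecules at ωB97M-V/def2-TZVP//B3LYP-D3(BJ)/def2-SVP in the gas phase of path 4 and that of path 2 lie 0.8 kcal/mol apart, which counts as about the same. The barrier in electronic energy above the separated molecules at ωB97M-V/def2-TZVP//B3LYP-D3(BJ)/def2-SVP in the gas phase of path 3 lies 2.3 kcal/mol above that of path 2. Across all four paths the calculation gives a range of 2.3 kcal/mol between the lowest and the highest value of the barrier in electronic energy above the separated molecules at ωB97M-V/def2-TZVP//B3LYP-D3(BJ)/def2-SVP in the gas phase in the series.

On to the adducts. For the four products, in rising order of the reaction energy in electronic energy between the separate, relaxed molecules of the two sides at ωB97M-V/def2-TZVP//B3LYP-D3(BJ)/def2-SVP in the gas phase: path 4, -51.4 kcal/mol; path 1, -50.3 kcal/mol, and path 2, -50.0 kcal/mol, about the same; path 3, -47.3 kcal/mol.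

The same four structures also have barriers at the method used for the geometries. Path 1 has a 1.0 kcal/mol barrier in electronic energy above the separated molecules at B3LYP-D3(BJ)/def2-SVP in the gas phase on path 1. Path 2 has a 1.0 kcal/mol barrier in electronic energy above the separated molecules at B3LYP-D3(BJ)/def2-SVP in the gas phase on path 2. Path 3 comes to a 3.4 kcal/mol barrier in electronic energy above the separated molecules at B3LYP-D3(BJ)/def2-SVP in the gas phase on path 3. Path 4 comes to a 1.5 kcal/mol barrier in electronic energy above the separated molecules at B3LYP-D3(BJ)/def2-SVP in the gas phase on path 4.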